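`CC(C)C[C@H:7]([CH:3]=[CH2:2])[N+:1](C)(C)[O-:4]>>CC(C)C/[CH:7]=[CH:3]/[CH2:2][O:4][N:1](C)C`

`COC(OC)[C@H:7]([CH:3]=[CH2:2])[N+:1](C)(C)[O-:4]>>COC(OC)/[CH:7]=[CH:3]/[CH2:2][O:4][N:1](C)C`

The two reactions shown share their class: either one, taken from left to right as drawn, is a [2,3]-Meisenheimer rearrangement of an allylic amine oxide.

The single change between the two structures is the group on C7: the isobutyl member has an isobutyl group there, and the dimethoxymethyl member has a dimethoxymethyl group, one carbon bearing two methoxy groups. On the left-hand side of each reaction stands an allylic amine oxide. C7 is a stereocentre as drawn and carries N1 and C3, and C3 is double-bonded to the terminal C2. N1 bears a positive formal charge and O4 a negative one. On the right-hand side stands an uncharged open chain in which O4 links C2 to N1. For both members, the right-hand side has C2-O4 as a new bond, and C7-N1 is lost. C3-C7 rises to a double bond, drawn trans, and C2-C3 drops to a single bond. On the left-hand side, the changed group sits directly on C7, an atom whose bonds change, on the carbon that holds N1. On the right-hand side, it sits on C7 as a substituent of the double bond, with C3 next to it and C2 two bonds away.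

Both reaction energies are defined alike: the difference between the reactant and the product, each at its lowest located minimum, with the left-hand side subtracted; neither the kind of energy nor the level changes: each number is an electronic reaction energy at B3LYP-D3(BJ)/def2-SVP; reaction energies are ranked with their signs, the more negative being the lower, and not ranked at 1.0 kcal/mol or less apart; reactants and products keep their gas-phase structures, and the solvent model is applied to these in a single-point calculation.

The reaction energies in the gas phase are -17.1 kcal/mol (the isobutyl member) and -14.2 kcal/mol (the dimethoxymethyl member); the difference comes to 2.9 kcal/mol, and the lower value belongs to the isobutyl member.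

In a conductor-like polarizable continuum model of acetonitrile, -10.0 kcal/mol is computed as the reaction energy of the isobutyl member, -8.6 kcal/mol as that of the dimethoxymethyl member; the difference comes to 1.4 kcal/mol, and the lower value belongs to the isobutyl member.

Run the dimethoxymethyl member's reaction forwards and the isobutyl member's backwards, on paper: the energy of that exchange is the dimethoxymethyl member's reaction energy less the isobutyl member's.

Putting the conductor-like model of acetonitrile in place of the gas phase shifts the isobutyl member's reaction energy by +7.1 kcal/mol and the dimethoxymethyl member's by +5.6 kcal/mol; the difference reads +2.9 kcal/mol in the gas phase and +1.4 kcal/mol in the conductor-like model of acetonitrile and so changes by 1.5 kcal/mol.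

Within the class (128 counted pairs from 81 reactions), by size, reaction energies shift by 6.6 kcal/mol in the median and differences change by 0.8 kcal/mol; eight in ten differences change by no more than 1.3 kcal/mol; for the 81 pairs that can be ranked in the gas phase, the ranking in the conductor-like model of acetonitrile is the same in 72, reversed in none and too close to call in 9; this pair is one of the pairs counted for the class.

If a further pair from the class is to be judged, the difference in the conductor-like model of acetonitrile can be put equal to the one in the gas phase, a rule that is off by 1.3 kcal/mol or less eight times out of ten; the lower member stays the lower in 72 of 81 pairs that can be ranked; one reaction energy alone shifts by 6.6 kcal/mol in the median, at least double the 0.8 kcal/mol of a difference; whether the continuum model is right in itself, these counts do not say.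

This pair's own difference changes by 1.5 kcal/mol between the two settings, outside the rule's 1.3 kcal/mol; in the gas phase as in the conductor-like model of acetonitrile, the lower reaction energy belongs to the isobutyl member.

How often such an estimate holds was counted on some computed cases of the class; for further cases it may hold less often.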